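Which bonds have to be made and broken in `C=C[C@@H:4]1[CH-:8][N@+:6]1(C)N(C)N>>C=C/[CH:4]=[CH:8]\[N:6](C)N(C)N`, and how high is the barrier?

Let us start with N6-C4, which breaks, and C8-C4, which rises to a double bond. This step is classed by the bonds that change in it: a carbon-nitrogen bond breaks and a carbon-carbon single bond becomes a double bond; the other members are steps that start from one molecule, taken from a public data set and computed anew, that share this pattern. The sorting looks at the changing bonds and at which of them share an atom, at nothing beyond in the molecule; the members hold up to 10 non-hydrogen atoms.

Now read the reactant as drawn. It is a neutral molecule that carries two opposite formal charges inside one three-membered ring, made of C4, C8 and N6. N6 bears the formal plus charge and has four bonds: to C4, to C8, to a methyl group and to a second nitrogen. That second nitrogen carries a methyl group of its own and an amino group. C8 bears the formal minus charge and one hydrogen. C4 bears one hydrogen and a vinyl group. The drawing also fixes the configuration at C4 and at N6.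

No bond has to be made between atoms that were apart. The product is an open chain. Its new feature is the double bond C8-C4, with the vinyl group on C4 and N6 on C8 drawn cis across it. N6 is now a neutral nitrogen with three bonds, and the formal charges are gone.

In this class one molecule passes through the saddle point; level, geometries and harmonic frequencies: B3LYP-D3(BJ)/def2-SVP; an ideal gas, 298.15 K, 1 atm; barriers count from the minimum at the reactant end of the path. To reach a free energy of activation the electronic barrier is corrected for zero-point energy, for thermal enthalpy and, through minus the temperature times its change, for entropy. This step's barrier is 13.0 kcal/mol in electronic energy and 11.3 kcal/mol in free energy: a correction of -1.7 kcal/mol. By itself the entropy term is -0.2 kcal/mol: on one molecule's way to the saddle point, translation and nearly all rotation stay as they were. 74 steps of the class are counted: their median correction is -1.0 kcal/mol, and four of five run from -1.6 kcal/mol to -0.5 kcal/mol; this step's correction lies under that range. Taking 1.0 kcal/mol off the electronic barrier of each of these steps gave the one in free energy to within 0.6 kcal/mol in at least four cases in five: the margin to keep. On this step the rule predicts 12.0 kcal/mol, the calculation finds 11.3 kcal/mol, 0.7 kcal/mol away, outside the margin.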